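What changes in this ring during the step, and how far does its barrier depend on the kind of calculation?

Take the reaction as drawn: `C[C:7]1=[C:4](c2ccc(Br)cc2)[CH2:11][CH:5]=[CH:9][CH2:6]1>>C[c:7]1[c:4](-c2ccc(Br)cc2)[cH:11][cH:5][cH:9][cH:6]1.[H][H]`. As drawn, from left to right, this step is a loss of dihydrogen from a cyclohexa-1,4-diene to an arene.

Look at what sits on the ring of the reactant. C4 bears a para-bromophenyl group and C7 bears a methyl group, and these two carbons are the ends of the double bond C4-C7. Next to them stand the two methylene carbons of the ring: C11 is bonded to C4, and C6 is bonded to C7. C11 carries two hydrogens, one of them named H11, and C6 carries two hydrogens, one of them named H6. The other neighbours of these methylene carbons are C5 and C9, which each bear one hydrogen and no substituent and are the ends of the second double bond, C9-C5. The ring has six members, all of them carbon, and one methylene carbon separates the two double bonds on each side. Neither the methyl group nor the bromophenyl group has a bond that changes in the step.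

Now the bonds that do change. H11-C11 breaks and C6-H6 breaks, one hydrogen being lost from each methylene carbon, and the new bond H11-H6 forms between those two hydrogens. Around the ring, C11-C4, C11-C5, C7-C6 and C6-C9 gain double-bond character, while C4-C7 and C9-C5, drawn double in the reactant, become bonds of the arene. What is new in the product is a benzene ring, with one hydrogen left on each of C11 and C6, and dihydrogen stands beside it.

Geometries from B3LYP-D3(BJ)/def2-SVP; on them electronic energies in the gas phase, barriers from the reactant at its lowest located minimum. From M06-2X/def2-TZVP to ωB97M-V/def2-TZVP this step's barrier goes from 49.8 kcal/mol to 49.2 kcal/mol: by -0.6 kcal/mol. Over 73 steps of the class, computed alike, that change has a median of -0.7 kcal/mol; its middle eight tenths run from -0.9 kcal/mol to -0.4 kcal/mol: this step lies inside that span. A next step of this class computed alike: its barrier at M06-2X/def2-TZVP plus the class's median, give or take 0.3 kcal/mol, is what to expect at ωB97M-V/def2-TZVP: it held in eight of ten or more of these steps. For this step too the sum came within the allowance: 49.1 kcal/mol, 0.1 kcal/mol from its barrier at ωB97M-V/def2-TZVP.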